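`C[C:3](=O)[CH:4](O)[C:8](N)=[O:2]`

Take four atoms, C3, C4, C8 and O2: at the saddle point of this step they form a ring of four atoms, and you can find each of them in the reaction as drawn, `C[C:3](=O)[CH:4](O)[C:8](N)=[O:2]>>C[C:3](=O)[O:2]/[C:8](N)=[CH:4]/O`. The steps of one class all share one pattern of changing bonds between the same elements; in this step a carbon-oxygen bond forms, a carbon-carbon bond breaks, a carbon-carbon single bond becomes a double bond and a carbon-oxygen double bond becomes a single bond; the members are steps that start from one molecule, taken from two public data sets and computed anew. In the steps of one class the same bonds change and the same ones share an atom; the members have at most 10 non-hydrogen atoms.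

What is the starting molecule? It is an open chain of four carbons, with a methyl group on C3. C3 is a ketone carbon, double-bonded to its own oxygen. C4 stands between C3 and C8 and bears a hydroxyl group and one hydrogen. C8 is an amide carbon: it bears an amino group and, by a double bond, O2. Which bonds change? The acetyl group, C3 with its methyl group and its oxygen, changes its place from C4 to O2: C3-O2 forms and C4-C3 breaks in the same step. C4-C8 rises to a double bond, and C8-O2 drops to a single bond. What is new in the product? O2 now links C3 to C8, which makes an ester of the acetyl group, and the new double bond joins C8, with its amino group, to C4, with its hydroxyl group and hydrogen.

The two barriers are taken from the minimum at the reactant end of the path; one level serves throughout, B3LYP-D3(BJ)/def2-SVP in the gas phase, for geometries and harmonic frequencies too; in this class one molecule passes through the saddle point. No vibration is ever at rest; what all of them keep at absolute zero is the zero-point energy, and its change enters the barrier. In electronic energy the barrier is 60.4 kcal/mol, with zero-point energy 58.2 kcal/mol: this step's correction comes to -2.2 kcal/mol. 244 steps of the class are counted: their median correction is -2.4 kcal/mol, and four of five run from -3.3 kcal/mol to -1.3 kcal/mol; this step's correction lies inside that range. To estimate a further step of this class, take 2.4 kcal/mol off its electronic barrier and expect to be within 1.1 kcal/mol, as for at least four in five counted steps. 60.4 kcal/mol less 2.4 kcal/mol leaves 58.0 kcal/mol; computed: 58.2 kcal/mol; the gap, 0.2 kcal/mol, lies inside the margin.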